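The question is which bonds change in the step `C[CH:4](C)[S:6][S@:3](c1cccc(Cl)c1)=[O:1]>>C[C:4](C)=[S:6].Clc1cccc([S:3][OH:1])c1` and how high its barrier is. In the reactant `C[CH:4](C)[S:6][S@@:3](=[O:1])c1cccc(Cl)c1`, C4 bears two methyl groups and H4, and its remaining bond goes to S6. S6 links C4 to S3. S3 carries O1, drawn with a double bond, and a phenyl ring with a chlorine meta to the sulfur; as drawn, S3 is a stereocentre. The step drawn here, read from left to right, is a syn elimination of a thiosulfinate over five centres, giving a thiocarbonyl compound and a sulfenic acid. The hydrogen H4 passes from carbon to oxygen: H4-C4 breaks and H4-O1 forms. S6-S3 breaks, which separates the molecule into two fragments. C4-S6 rises to a double bond, and S3-O1 drops to a single bond. At the saddle point H4, C4, S6, S3 and O1 form a ring of five atoms. The thiocarbonyl compound `C[C:4](C)=[S:6]` has S6 as a terminal sulfur. The sulfenic acid `[OH:1][S:3]c1cccc(Cl)c1` has a hydroxyl group on S3, whose only other partner is the aryl ring. Both barriers are electronic energies in the gas phase, counted from the reactant at its lowest located minimum, on geometries from B3LYP-D3(BJ)/def2-SVP. The barrier of this step: 17.2 kcal/mol at B3LYP-D3(BJ)/def2-SVP; 29.9 kcal/mol at ωB97M-V/def2-TZVP; the move, +12.7 kcal/mol. In its class the 96 steps computed alike have a median move of +10.6 kcal/mol; the middle eight tenths reach from +9.5 kcal/mol to +11.8 kcal/mol: this step lies over the upper end of that span. The rule to carry over to a next step of this class computed alike: barrier at B3LYP-D3(BJ)/def2-SVP plus the class's median gives the barrier at ωB97M-V/def2-TZVP, within 1.2 kcal/mol for eight of ten or more of the steps counted. With no median added, this step's two barriers, 17.2 kcal/mol and 29.9 kcal/mol, are 12.7 kcal/mol apart; after the median is added the sum, 27.8 kcal/mol, stands 2.1 kcal/mol away, outside the allowance. This step does not belong to the 96 steps counted.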